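Which carbon of `C#CC(C)(C)c1cccnc1` takes the sulfur when it meets `CSO`?

Let us begin with what the drawings tell us, atom by atom. In the labelled alkyne, `CC(C)(c1cccnc1)[C:4]#[CH:7]`, the triple bond joins C4 and C7. C7 is the terminal carbon, and it carries one hydrogen. C4 is the internal carbon, and it carries no hydrogen: its neighbour is a carbon bearing two methyl groups and a pyridine ring, with one ring carbon between the point of attachment and the ring nitrogen. The partner, `C[S:6][OH:1]`, is small: S6 bears a methyl group and O1, and O1 bears H1. One molecule has a hydrogen to hand over and a sulfur to attach, and the other has two carbons to receive them. That makes a fork.

One branch is drawn as `CC(C)(c1cccnc1)[C:4]#[CH:7].C[S:6][OH:1]>>CC(C)(c1cccnc1)[C:4](=[CH2:7])[S@:6](C)=[O:1]`. Here C4-S6 forms, C7-H1 forms and O1-H1 breaks. C7 becomes a methylene end, and C4 carries both the sulfur and the carbon with the methyl groups and the ring, as in `C=C([S@](C)=O)C(C)(C)c1cccnc1`. This branch goes by the name sulfur at more substituted carbon. The other branch is `CC(C)(c1cccnc1)[C:4]#[CH:7].C[S:6][OH:1]>>CC(C)(c1cccnc1)/[CH:4]=[CH:7]/[S@@:6](C)=[O:1]`. Here C7-S6 forms, C4-H1 forms and O1-H1 breaks, and the product is `C[S@@:6](=[O:1])/[CH:7]=[CH:4]/C(C)(C)c1cccnc1`, with one hydrogen on each carbon of the double bond. Its name is sulfur at less substituted carbon. Both products keep O1 on S6, drawn as a double bond, and in both the two former alkyne carbons are joined by a double bond. In each branch two bonds form and one breaks.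

Three things stay open. How far have the new bonds come at each transition state? How high is each barrier? And what differs between the two transition states?

A word on terms: by bond order is meant the Wiberg bond order in the IAO basis, by charge the IAO charge, at B3LYP-D3(BJ)/def2-SVP. Take the branch that brings S6 to C4. There, C4-S6 has made 47% of its change in bond order at the transition state of the sulfur at more substituted carbon path, and C7-H1 has made 37% of its change in bond order. Now the branch that brings S6 to C7: C7-S6 has made 47% of its change in bond order at the transition state of the sulfur at less substituted carbon path, and C4-H1 has made 36% of its change in bond order.

Now the energies. The level is ωB97M-V/def2-TZVP//B3LYP-D3(BJ)/def2-SVP in the gas phase, the energies are given in electronic energy and a barrier is counted from the separated molecules, unless something else is named. Both branches start from the same two molecules. Placing the two transition states side by side, going from the sulfur at more substituted carbon path to the sulfur at less substituted carbon path raises the barrier in electronic energy above the separated molecules at ωB97M-V/def2-TZVP//B3LYP-D3(BJ)/def2-SVP in the gas phase by 4.6 kcal/mol, from 9.9 kcal/mol to 14.5 kcal/mol. For your question about the sulfur, the sulfur at more substituted carbon path is favoured over the sulfur at less substituted carbon path, of the paths computed.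

The two products come next: the reaction energy in electronic energy between the separate, relaxed molecules of the two sides at ωB97M-V/def2-TZVP//B3LYP-D3(BJ)/def2-SVP in the gas phase on the sulfur at more substituted carbon path, -29.7 kcal/mol, is higher than that on the sulfur at less substituted carbon path, -31.7 kcal/mol.

What, then, differs at the transition states? Begin with H1, the hydrogen in transit. At the transition state of the sulfur at more substituted carbon path, O1-H1 and C7-H1 are about equally far along, and O1-H1 and C4-H1 are about equally far along at the transition state of the sulfur at less substituted carbon path. The two paths are about the same in the share of its change in bond order that O1-H1 has made, the charge on O1 and the charge on H1, all at the transition state.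

Turn now to the two alkyne carbons. For the transition state that brings S6 to C4, the calculation has a charge of -0.37 e on C7 at the transition state of the sulfur at more substituted carbon path and a charge of -0.03 e on C4. For the transition state that brings S6 to C7, it has a charge of -0.23 e on C7 at the transition state of the sulfur at less substituted carbon path and a charge of -0.18 e on C4. The sulfur is the remaining atom to ask about: the charge on S6 at the transition state of the sulfur at less substituted carbon path, 0.64 e, is more positive than that at the transition state of the sulfur at more substituted carbon path, 0.61 e.

A second pair of barriers comes from the calculation too: the barrier in electronic energy above the separated molecules at B3LYP-D3(BJ)/def2-SVP in the gas phase on the sulfur at less substituted carbon path, 8.6 kcal/mol, is higher than that on the sulfur at more substituted carbon path, 3.7 kcal/mol.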